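`N=[C:5]=[N:8]C(N)O.C[CH3:3]`

The bonds to make and break, C3-C5, N8-H3 and C3-H3, all sit in this drawing: `N=[C:5]=[N:8]C(N)O.C[CH3:3]>>[H]/N=[C:5](/[NH:8]C(N)O)[CH2:3]C`. The steps of one class all share one pattern of changing bonds between the same elements; in this step a carbon-carbon bond forms, a hydrogen-nitrogen bond forms, a carbon-hydrogen bond breaks and a carbon-nitrogen double bond becomes a single bond; the members are steps that start from two molecules, taken from a public data set and computed anew. For the class it counts which bonds change and which of them share an atom, nothing else in the molecules; no member has more than 10 non-hydrogen atoms. One molecule is a carbodiimide. Its central carbon is C5, with one double bond to a nitrogen that bears a single hydrogen and another double bond to N8. N8 has one substituent, a carbon that carries an amino group, a hydroxyl group and a hydrogen. The other molecule is ethane: C3 is one of its two carbons and bears a methyl group, two hydrogens and H3. Both molecules are neutral as drawn, and neither C5 nor N8 bears a hydrogen. C3-H3 breaks and N8-H3 forms, which hands H3 from carbon to nitrogen. C3-C5 forms, joining the ethane carbon to the central carbon, and N8-C5 drops to a single bond. At the saddle point, C3, H3, N8 and C5 make up a ring of four atoms. The product is an amidine: C5 now bears an ethyl group, and N8 bears the former H3 beside its two carbons, one of them C5. B3LYP-D3(BJ)/def2-SVP, gas phase, for energies, geometries and harmonic frequencies alike; in this class two molecules meet at the saddle point, and both barriers count from the separated molecules. The energy that vibrations keep at absolute zero, the zero-point energy, differs between starting point and saddle point: that difference is added to the electronic barrier. In electronic energy the barrier is 69.4 kcal/mol, with zero-point energy 67.2 kcal/mol: this step's correction comes to -2.2 kcal/mol. Four in five of 75 counted steps of the class show a correction from -2.5 kcal/mol to -0.5 kcal/mol, median -1.8 kcal/mol; this step's correction lies inside that range. With 1.8 kcal/mol taken off, the electronic barrier met the barrier with zero-point energy within 1.3 kcal/mol in at least four of five counted steps; the same serves for a further step of the class. Tried on this step: 69.4 kcal/mol with 1.8 kcal/mol taken off comes to 67.6 kcal/mol; the calculation gives 67.2 kcal/mol: 0.4 kcal/mol off, inside the margin.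

How often such an estimate holds was counted on some computed cases of the class; for further cases it may hold less often.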